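A: Start with the drawing, `C[C@@H]1[N:3]([CH2:2][C:7]#[N:1])[CH2:6]1`. It is a three-membered ring of N3, C6 and a carbon that carries a methyl group. N3 bears a cyanomethyl arm: the methylene C2, then the cyano carbon C7, then the cyano nitrogen N1. C6 carries H6.

B: And the products?

A: `C[C@@H]1[N:3]=[CH:6]1` and `[NH:1]=[C:7]=[CH2:2]`. N1-H6 forms, C6-H6 breaks, N3-C2 breaks. In the drawing C6-N3 rises to a double bond, C2-C7 rises to a double bond, and C7-N1 drops to a double bond. The reacting atoms H6, C6, N3, C2, C7 and N1 make a ring of six atoms at the transition state.

B: What would one expect from the structures alone?

A: The forecaster reasoned that a double bond placed inside the small ring should be costly. It thought that the cyano group would have to bend before N1 could take up H6. It reasoned that two sigma bonds would be traded for weaker pi bonds, so the fragmentation should cost energy overall. The forecaster concluded that the barrier should be high and that the transition state should be late.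

B: And the timing?

A: The forecaster pictured the hydrogen transfer as the driver. It expected C6-H6 to change before N3-C2, which it thought would let go only as the new double bonds take shape. With a single transition state and no intermediate, it expected the path to run in one stage.

B: Then walk the path. State the conventions before anything else.

A: For the energies, unless something else is named, an energy here is an electronic energy at B3LYP-D3(BJ)/def2-SVP in the gas phase, and a barrier is counted from the minimum at the reactant end of the path. For the bonds, charges are IAO charges and bond orders are Wiberg bond orders in the IAO basis.

B: Where do H6 and the cyanomethyl arm stand at the reactant end of the stretch?

A: The calculation gives the following for the three bonds that form or break: at 2% of the stretch of the path in which the bonds change the electronic energy at B3LYP-D3(BJ)/def2-SVP in the gas phase is 15.9 kcal/mol above the minimum at the reactant end of the path, with N1-H6 at 1.95 Å (bond order 0.04), C6-H6 at 1.09 Å (0.90), N3-C2 at 1.60 Å (0.93).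

B: Next I would look at the top. How high is it, and where does it lie?

A: The calculation gives a barrier of 65.7 kcal/mol in electronic energy above the minimum at the reactant end of the path at B3LYP-D3(BJ)/def2-SVP in the gas phase. On the same geometry the second method gives a barrier of 73.4 kcal/mol in electronic energy above the minimum at the reactant end of the path at ωB97M-V/def2-TZVP//B3LYP-D3(BJ)/def2-SVP in the gas phase.

B: How does that sit against the forecast?

A: On the height, the blind forecast of 52.0 kcal/mol for the barrier in electronic energy above the minimum at the reactant end of the path at B3LYP-D3(BJ)/def2-SVP in the gas phase came out 13.7 kcal/mol too low. As for its place, the transition state comes at 63% of the stretch of the path in which the bonds change, and the blind forecast that the transition state would be late holds: judged by how far the bond changes have come, the transition state is late.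

B: Now past the top. Who holds H6 there, and what is left between N3 and C2?

A: The calculation finds that at 75% of the stretch of the path in which the bonds change the electronic energy at B3LYP-D3(BJ)/def2-SVP in the gas phase is 63.4 kcal/mol above the minimum at the reactant end of the path, with N1-H6 at 1.06 Å (bond order 0.76), C6-H6 at 1.78 Å (0.11), N3-C2 at 2.29 Å (0.17).

B: Does the path pause anywhere between those points?

A: On the course of the path, the blind forecast that the path would run in one stage holds: along the path the bonds change in one stage.

B: That leaves the sequence of the two breaking bonds. What does the calculation say at the transition state?

A: There, C6-H6 and N3-C2 are about equally far along at the transition state.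

B: And along the whole stretch?

A: On the sequence, the blind forecast that C6-H6 would change before N3-C2 along the path stays open: the calculation does not settle it.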